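I start with what is drawn. One partner is `FC(F)[C:3]#[N+:2][S-:7]` in both reactions, with a difluoromethyl group on C3. The other is `C[C:6](C)=[CH:5]C=O` in the formyl member and `C[C:6](C)=[CH:5]OC(F)(F)F` in the trifluoromethoxy member. C6 carries two methyl groups. C5 carries one hydrogen and the group that varies. Two bonds form, C3-C6 and S7-C5, while C3-N2 drops to a double bond and C6-C5 drops to a single bond. The product as drawn is a five-membered ring. The one change therefore sits directly on C5, an atom that gains a bond, and one atom away from C6, the other alkene carbon.

Now to what the structures led a forecaster to think. The forecaster reasoned that the sulfur-bearing partner would mainly donate into the empty orbital of the alkene. It thought a formyl group would pull that orbital down sharply and would give partial charge a sink on the carbonyl oxygen. The forecaster expected the trifluoromethoxy group to donate only weakly and to offer no such sink. It concluded that the formyl member would have the lower barrier. It also guessed a size for the gap.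

I need energies now. Unless something else is named, an energy here is an electronic energy at ωB97M-V/def2-TZVP on geometries from B3LYP-D3(BJ)/def2-SVP in the gas phase, and a barrier is counted from the separated molecules. The blind forecast that the formyl member would have the lower barrier holds: the barrier in electronic energy above the separated molecules at ωB97M-V/def2-TZVP//B3LYP-D3(BJ)/def2-SVP in the gas phase for the trifluoromethoxy member, 10.1 kcal/mol, is higher than that for the formyl member, 7.7 kcal/mol. On the size of the gap, the blind forecast of 3.5 kcal/mol for the gap by which the formyl member would lie below the other, both barriers taken in electronic energy above the separated molecules at ωB97M-V/def2-TZVP//B3LYP-D3(BJ)/def2-SVP in the gas phase, came out 1.1 kcal/mol too large, which counts as a hit. I commit to the plain difference next: the barrier in electronic energy above the separated molecules at ωB97M-V/def2-TZVP//B3LYP-D3(BJ)/def2-SVP in the gas phase of the trifluoromethoxy member lies 2.4 kcal/mol above that of the formyl member.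

I turn to the transition states. I ask about S7-C5, on the carbon with the changed group, and then about C3-C6. By bond order is meant the Wiberg bond order in the IAO basis, at B3LYP-D3(BJ)/def2-SVP. The two members are about the same in the mean share of their change in bond order that the two forming bonds have made, the share of its change in bond order that C3-C6 has made and the share of its change in bond order that S7-C5 has made, all at the transition state. I fix the place on the path too. The transition state is early in both members.

How evenly do the two new bonds come in? I set a synchronicity of 0.81 at the transition state of the formyl member beside a synchronicity of 0.86 at the transition state of the trifluoromethoxy member.

Where does the step end? The reaction energy in electronic energy between the separate, relaxed molecules of the two sides at ωB97M-V/def2-TZVP//B3LYP-D3(BJ)/def2-SVP in the gas phase for the formyl member, -56.6 kcal/mol, is higher than that for the trifluoromethoxy member, -59.0 kcal/mol.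

One more look at the two barriers. The barrier in electronic energy above the separated molecules at B3LYP-D3(BJ)/def2-SVP in the gas phase for the trifluoromethoxy member, 3.8 kcal/mol, is higher than that for the formyl member, 2.2 kcal/mol.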